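The reactant `C=[C:3](/[N:6]=[C:7](/N)[OH:2])[CH:8](C)C` carries, on the nitrogen N6, two different carbon atoms. One is C7, which bears an amino group and the hydroxyl oxygen O2 with its hydrogen H2. The other is C3, which bears a terminal methylene group and the isopropyl carbon C8 with its two methyl groups. Counting round from H2 through O2, C7, N6 and C3 to C8 gives six atoms, so a hydrogen handed from oxygen to carbon closes a ring of six reacting atoms. The products are `C[CH2:8]C` and `C=[C:3]=[N:6][C:7](N)=[O:2]`. Setting the drawings side by side shows what has to change. O2-H2 breaks. C8-H2 forms. C8-C3 breaks, which separates the isopropyl unit as an alkane. Within the remaining fragment, C7-O2 rises to a double bond, C7-N6 drops to a single bond, and C3-N6 rises to a double bond, so that C3 stands between two double bonds in the product.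

The forecaster reasoned that the breaking of a carbon-carbon single bond combined with hydrogen transfer to a saturated carbon should be costly. It reasoned that the leaving alkane would be a poor acceptor of hydrogen, with no heteroatom to assist. The forecaster thought that the secondary carbon should ease the cleavage somewhat, and that the amino group on the carbon next to oxygen would support the forming carbonyl group. For the geometry, the forecaster argued that the oxygen-hydrogen bond is polar and should therefore be stretched while the new carbon-hydrogen contact would remain long. The forecaster concluded that the breaking oxygen-hydrogen bond would be further along than the forming carbon-hydrogen bond.

The question of geometry comes next: how long are the three forming and breaking bonds in the ring? The calculation gives C8-H2 at 1.34 Å and O2-H2 at 1.32 Å and C8-C3 at 2.08 Å at the transition state. On the new bond to carbon: the forecast of 1.48 Å for C8-H2 was 0.14 Å too long, which counts as a hit. On the bond to oxygen: the forecast of 1.22 Å for O2-H2 was 0.10 Å too short, which counts as a hit.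

Distances of different kinds of bond are hard to set against one another, and bond orders serve here; by bond order is meant the Wiberg bond order in the IAO basis, by charge the IAO charge, at B3LYP-D3(BJ)/def2-SVP on the data set's geometries. On how far each has come: O2-H2 has made 58% of its change in bond order at the transition state, and C8-C3 has made 58% of its change in bond order. On these two breaking bonds: C8-C3 and O2-H2 are about equally far along at the transition state. For the forming bond, C8-H2 has made 44% of its change in bond order at the transition state. On the two bonds to H2: the blind forecast that O2-H2 would be further along than C8-H2 at the transition state has the numbers leaning in its favour: they put O2-H2 ahead, though not by enough on every measure for a firm call. On the position of the saddle point between the two sides: the three forming and breaking bonds have made 53% of their change in bond order on average at the transition state, and the transition state is central. The three bonds of the heavy-atom chain have shifted as well: the calculation gives a bond order of 1.35 for C7-O2 at the transition state, a bond order of 1.28 for C7-N6 and a bond order of 1.45 for C3-N6. What does the hydrogen in the ring look like, and what the carbon that receives it? The calculation gives H2 with a charge of 0.27 e and C8 with a charge of -0.21 e.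

Only the energies remain, and their convention has to be fixed beforehand: the level is B3LYP-D3/TZVP in the gas phase and the energies are given in electronic energy, unless something else is named; a barrier is counted from the reactant as the data set optimised it on its own. Bond orders and charges are ours, at B3LYP-D3(BJ)/def2-SVP on the geometries of the RGD1 data set; the energies are that set's own, at B3LYP-D3/TZVP; the set assigned the saddle point to this reaction with a trained classifier, and it reports no path followed from it at a DFT level. The calculation gives a 52.5 kcal/mol barrier in electronic energy at B3LYP-D3/TZVP in the gas phase (above the reactant as the data set optimised it on its own). On the height of the barrier: the blind forecast of 42.0 kcal/mol for the barrier in electronic energy at B3LYP-D3/TZVP in the gas phase (above the reactant as the data set optimised it on its own) was 10.5 kcal/mol too low. How do the two sides compare? The calculation gives a reaction energy in electronic energy at B3LYP-D3/TZVP in the gas phase (between the molecules of the two sides, each as the data set optimised it on its own) that comes to 8.1 kcal/mol. For the back reaction, in which the alkane and the cumulated fragment recombine, the calculation gives a reverse barrier of 44.4 kcal/mol in electronic energy at B3LYP-D3/TZVP in the gas phase (above the separate products, each as the data set optimised it on its own).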